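Student: In `C([N:3]([C@H](c1[nH]c2cccc(C(N)=O)c2n1)C)CCC[CH2:2][Br:8])CC>>c1(C(=O)N)cccc2c1nc([C@H](C)[N+:3]1(CCC[CH2:2]1)CCC)[nH]2.[Br-:8]`, which bonds change, and what is the barrier?

Tutor: Let's begin with the labels: N3-C2 forms and C2-Br8 breaks. This is a cyclisation in which an amine expels bromide from its own chain. Now look at what surrounds the reacting atoms. N3 carries three carbon groups: a propyl group, a branched carbon bearing a methyl group and the fused ring system with its amide group, and the chain that runs through three methylene groups to C2. C2 is a methylene carbon holding Br8. The same chain links the two reacting atoms, so a ring closes. The product as drawn holds a five-membered ring, and bromide stands apart as an anion. N3 bears a positive formal charge in the product, with four carbons on it.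

So the open questions are these. How far apart are N3 and C2 at the saddle point? How stretched is C2-Br8 there? Take the two outer pictures as a frame. The reactant has a C2-Br8 distance of 1.95 Å at the path's reactant end, and the product has N3-C2 of length 1.53 Å at the product end. The saddle point shows lengths of 2.08 Å for N3-C2 and 2.44 Å for C2-Br8 at the saddle point.

Lengths alone leave one thing open, namely how far each bond has changed, and for that we use a second measure: bond orders are Wiberg values, from GFN2-xTB. What do the two bonds show on this measure? The same structure carries a bond order of 0.29 for N3-C2 at the saddle point and a bond order of 0.59 for C2-Br8.

Now we can turn to the energy. For everything below, energies are gas-phase electronic energy, measured from the minimum at the start of the path, if nothing else is said. The source of both energies and geometries is a neural network potential named OrbMol v2. How high is the climb to this transition state? The calculation arrives at a barrier that comes to 23.3 kcal/mol. And what is the energy balance of the whole step? It comes out with a -6.9 kcal/mol reaction energy between the two end minima, with the products together as an ion pair. A single starting conformer stands behind the barrier. The potential stands in for ωB97M-V/def2-TZVPD.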